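`C[Se@:9](=[O:1])[C:6](C)(C)[CH2:7]Cc1ccco1>>C[Se:9][OH:1].C[C:6](C)=[CH:7]Cc1ccco1`

`CCC(=O)C[CH2:7][C:6](C)(C)[Se@@:9](C)=[O:1]>>CCC(=O)C[CH:7]=[C:6](C)C.C[Se:9][OH:1]`

Taken from left to right as drawn, each of the two reactions is a selenoxide syn elimination.

In both reactions the same selenium unit stands on the left-hand side: Se9 carries a methyl group and a doubly bonded O1, and it is joined to C6, a carbon with two methyl groups of its own. C6 is bonded to C7, a methylene carbon, and H7 is one of the two hydrogens on C7. Each left-hand side is one molecule and each right-hand side is two. One of the two is an alkene that holds C6 and C7; the other is a chain of methyl group, Se9, O1 and H7. On the right-hand side H7-O1 is a new bond, C7-C6 rises to a double bond, and Se9-O1 drops to a single bond. The H7-C7 bond and the C6-Se9 bond are gone.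

The changed group is attached to a methylene carbon that is bonded to C7. In the 2-furyl member it is a five-membered ring of four carbons and one oxygen, attached through a ring carbon next to that oxygen. In the propanoyl member it is an open chain, a carbonyl carbon bearing an ethyl group. The group stands on no atom whose bonds change: one methylene carbon lies between it and C7 on both sides, and on the right-hand side the group belongs to the alkene.

Gas phase and electronic energy are common to the four reaction energies; lower means further towards the negative; at 1.0 kcal/mol or less apart, two reaction energies are too close to call; the same structures, those optimised at B3LYP-D3(BJ)/def2-SVP, are used at both levels; either member's reaction energy is a difference between the separate, relaxed molecules of the two sides: right-hand side less left-hand side.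

The 2-furyl member has a reaction energy of 3.4 kcal/mol at B3LYP-D3(BJ)/def2-SVP, the propanoyl member one of 3.4 kcal/mol, one and the same value to the tenth: no lower member is named.

For the reaction energy at B3LYP-D3(BJ)/def2-TZVP the calculation returns 1.6 kcal/mol for the 2-furyl member and 0.3 kcal/mol for the propanoyl member: a difference of 1.3 kcal/mol, and the propanoyl member lies lower.

On paper, the propanoyl member's reaction forwards and the 2-furyl member's backwards add up to an exchange, whose energy is the propanoyl member's reaction energy less the 2-furyl member's.

From B3LYP-D3(BJ)/def2-SVP to B3LYP-D3(BJ)/def2-TZVP, -1.8 kcal/mol is the shift of the 2-furyl member's reaction energy and -3.1 kcal/mol that of the propanoyl member's; with its sign, the difference is 0.0 kcal/mol before and -1.3 kcal/mol after the change, 1.3 kcal/mol apart.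

Within the class (62 counted pairs from 64 reactions), a pair's difference changes by a median of 0.3 kcal/mol, against 0.4 kcal/mol for a reaction energy alone, both as sizes; in eight pairs out of ten the change is 0.8 kcal/mol or less; a lower member is named at B3LYP-D3(BJ)/def2-SVP in 46 pairs; at B3LYP-D3(BJ)/def2-TZVP that member stays lower in 43, gives way in none, and the call is too close in 3; this pair is one of the pairs counted for the class.

Given a further pair from this class, take the difference as it stands at B3LYP-D3(BJ)/def2-SVP and use that value at B3LYP-D3(BJ)/def2-TZVP: eight pairs out of ten stay within 0.8 kcal/mol; the ranking is kept in 43 of 46 ranked pairs; a difference changes by 0.3 kcal/mol in the median, a reaction energy on its own shifts by 0.4 kcal/mol: more, though not twice as much; the accuracy of either level is not what these counts test.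

In this pair the difference changes by 1.3 kcal/mol, outside the rule's 0.8 kcal/mol; at B3LYP-D3(BJ)/def2-SVP no lower member can be named, while at B3LYP-D3(BJ)/def2-TZVP the propanoyl member lies lower.

How often such an estimate holds was counted on some computed cases of the class; for further cases it may hold less often.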